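In `O1c2c([c:7](ccc2[C@@H]2COc3c(C2)c(c(CC=C(C)C)c(c3)OC)OC)[O-:2])C=CC1(C)C.[CH3:4][Br:3]>>[O:2]([c:7]1c2C=CC(C)(C)Oc2c([C@H]2Cc3c(OC)c(c(OC)cc3OC2)CC=C(C)C)cc1)[CH3:4].[Br-:3]` the bond O2-C4 forms and the bond C4-Br3 breaks. The change drawn is an SN2 attack on an alkyl halide by an aryloxide. In the substrate O2 bears the formal negative charge and is bonded to C7 alone. In the bromomethane C4 holds three hydrogens and Br3. In the product O2 is bonded to both C7 and C4, and Br3 stands alone as bromide. The two methoxy groups and the dimethylallyl side chain appear unchanged on both sides as drawn.

One saddle point lies between these two sides. What number is the barrier of this step? What becomes of that number when free energy takes the place of electronic energy, and what when the count moves to a different zero?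

To put a number on the step, gas-phase electronic energy is meant, counted from the separated molecules, unless noted. A neural network potential named OrbMol v2 gave both geometries and energies. Electronic energy comes first. The saddle point comes out with a barrier of 2.6 kcal/mol above the separated molecules, in electronic energy. The path was followed from a single initial conformer.

Next comes free energy, with the low modes treated after Grimme. In that treatment each vibration's entropy lies between that of a harmonic oscillator and that of a free rotor, the softer vibrations closer to the rotor, while zero-point energy and enthalpy stay harmonic. In free energy (298 K and 1 atm, low modes after Grimme), the barrier counted from the isolated molecules lies 12.1 kcal/mol above its value in electronic energy. The same saddle point then carries a barrier of 14.7 kcal/mol above the isolated molecules, in free energy.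

From where is the barrier counted? Two partners offer two zeros, the molecules separated and the pair bound as one unit. The electronic barrier is 8.9 kcal/mol higher from the two partners' complex than from the separated molecules. The saddle point then has a barrier of 11.5 kcal/mol above the two partners' complex, in electronic energy. The fourth figure for it is a barrier of 13.8 kcal/mol above the partners' complex, in free energy. The potential mimics ωB97M-V in def2-TZVPD.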